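Two bonds have to be made in `O=[C:4]=[CH:9]F.COC[CH:3]=[O:2]>>COC[C@@H:3]1[C@@H:9](F)[C:4](=O)[O:2]1`: C9-C3, between the fluorine-bearing carbon and the aldehyde carbon, and C4-O2, between the central ketene carbon and the aldehyde oxygen. As drawn, from left to right, this step is a [2+2] cycloaddition of a ketene with a carbonyl compound to a beta-lactone. On the left stand two molecules, fluoroketene and methoxyacetaldehyde. In fluoroketene, C4 is doubly bonded to its oxygen and to C9, and C9 carries one fluorine and one hydrogen. In methoxyacetaldehyde, C3 is doubly bonded to O2 and carries one hydrogen and a methoxymethyl group. On the right stands one molecule with a four-membered ring, holding one oxygen and three carbons. C9-C4 drops to a single bond. C3-O2 drops to a single bond. C4 is now the lactone carbonyl carbon. C3 and C9 are stereocentres in the product, each drawn with a defined configuration. Electronic energies in the gas phase are used throughout; each reaction energy is taken between the separate, relaxed molecules of the two sides; both levels are run on one set of geometries, from B3LYP-D3(BJ)/def2-SVP. From B3LYP-D3(BJ)/def2-SVP to B3LYP-D3(BJ)/def2-TZVP this step's reaction energy goes from -46.7 kcal/mol to -40.8 kcal/mol: the reaction energy shifts by +5.9 kcal/mol. Among the 383 steps counted for this class, the shift has its median at +6.3 kcal/mol; +5.4 kcal/mol to +7.4 kcal/mol holds eight of ten; among those counted, this step lies inside that span. As to a further step of the class, its reaction energy at B3LYP-D3(BJ)/def2-SVP plus 6.3 kcal/mol stands for the one at B3LYP-D3(BJ)/def2-TZVP; the margin is 1.1 kcal/mol (how far the span above reaches from its median); what the margin covers is the shift's spread among the counted steps, not the error of either level. For this step the rule yields -46.7 kcal/mol plus 6.3 kcal/mol, that is -40.4 kcal/mol; at B3LYP-D3(BJ)/def2-TZVP the calculation gives -40.8 kcal/mol; the difference, 0.4 kcal/mol, is inside the margin.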